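We start with the bonds to be made and broken, and for that we write the step on the board: `Fc1cccc(-c2cc[n:6][c:7]([N:3]=[N+:2]=[N-:1])c2)c1>>Fc1cccc(-c2cc[n:6]3[n:1][n:2][n:3][c:7]3c2)c1`. One bond has to be made, N6-N1, between the ring nitrogen N6 and the end nitrogen of the azide chain. Nothing has to break outright. In the same step C7-N3 gains double-bond character and N2-N1 goes down in bond order. Let us read the reactant once more. The chain N3, N2, N1 hangs on C7, with a formal plus charge on N2 and a formal minus charge on N1, and N6 is the neighbour of C7 in the six-membered ring. The product as drawn carries no formal charges and has a new five-membered ring of N6, N1, N2, N3 and C7, fused to the six-membered ring at N6 and C7. The fluorophenyl group stays as it is.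

As drawn, from left to right, this step is an azide-tetrazole ring closure.

The saddle point and the minima on both sides were optimised at B3LYP-D3(BJ)/def2-SVP, and every other level we use is a single point on those geometries. How high is the saddle point between these two structures? Where does the product lie against the reactant? And how far do those two numbers differ from level to level?

For the energies, unless something else is named, an energy here is an electronic energy at B3LYP-D3(BJ)/def2-SVP in the gas phase, and a barrier is counted from the reactant at its lowest located minimum. Getting to the saddle point costs us a barrier in electronic energy above the reactant at its lowest located minimum at B3LYP-D3(BJ)/def2-SVP in the gas phase that comes to 20.6 kcal/mol. Across the whole step we write down a reaction energy in electronic energy between the separate, relaxed molecules of the two sides at B3LYP-D3(BJ)/def2-SVP in the gas phase that comes to 1.5 kcal/mol.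

Now we open a second column on the board. On the same structures we write a barrier in electronic energy above the reactant at its lowest located minimum at B3LYP/def2-SVP//B3LYP-D3(BJ)/def2-SVP in the gas phase that comes to 21.3 kcal/mol. Beside it goes a reaction energy in electronic energy between the separate, relaxed molecules of the two sides at B3LYP/def2-SVP//B3LYP-D3(BJ)/def2-SVP in the gas phase that comes to 2.2 kcal/mol. At B3LYP-D3(BJ)/def2-SVP, in electronic energy, the D3(BJ) dispersion term moves the barrier, counted from the reactant at its lowest located minimum, by 0.7 kcal/mol, which counts as about the same.

One last column remains on our board. Its entry for the saddle point is a barrier in electronic energy above the reactant at its lowest located minimum at M06-2X/def2-TZVP//B3LYP-D3(BJ)/def2-SVP in the gas phase that comes to 23.7 kcal/mol. For the two ends of the step we note a reaction energy in electronic energy between the separate, relaxed molecules of the two sides at M06-2X/def2-TZVP//B3LYP-D3(BJ)/def2-SVP in the gas phase that comes to -1.8 kcal/mol. Going from B3LYP-D3(BJ)/def2-SVP to M06-2X/def2-TZVP//B3LYP-D3(BJ)/def2-SVP, in electronic energy in the gas phase, raises the barrier, counted from the reactant at its lowest located minimum, by 3.0 kcal/mol.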